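The forecaster could see two drawn molecules, the list of bonds that change and the ring they close. It could see no energy, no distance and no bond order. The reaction as drawn is `C=CC[N:1]=[N+:8]=[N-:9].C/[CH:4]=[CH:5]/C=O>>C=CC[N:1]1[N:8]=[N:9][C@@H:4](C)[C@@H:5]1C=O`. To name the molecules, partner A is `C=CC[N:1]=[N+:8]=[N-:9]`, which bears N1, N8 and N9, and partner B is `C/[CH:4]=[CH:5]/C=O`, which bears C4 and C5.

What do the structures alone say? In partner A three nitrogen atoms stand in a row, with N1 carrying the allyl group and N9 at the open end. In partner B the carbon-carbon double bond C5-C4 has a methyl group on C4 and the aldehyde group on C5. N1-C5 forms and N9-C4 forms, so the product holds a ring of three nitrogen atoms and two carbon atoms.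

How did the forecaster get from there to two distances? The forecaster reasoned that the aldehyde group pulls electron density out of the double bond and leaves C4 as the poorer carbon. It mistook N9 for the more nucleophilic end of the nitrogen chain, which in an azide is the substituted nitrogen N1, and so reasoned that the contact of N9 with C4 should be the tighter of the two at the saddle point. The contact of N1 with C5 was expected to be the wider one. The forecaster thought that the methyl group on C4 works against this bias, so the two distances should not stand wide apart.

How did it reach a barrier and a position? The forecaster judged that an alkyl azide is not an especially activated dipole. It expected the methyl group to add to the climb from the complex of the two partners. The forecaster pictured both new bonds as partway made and the ring as still open, so it expected a central transition state.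

Now the geometry of the saddle point, where the reacting atoms form a ring of five atoms and the aldehyde carbonyl group is s-trans to the reacting double bond C5-C4. For the bond at the substituted nitrogen, the optimised structure has an N1-C5 distance of 2.14 Å at the transition state. The forecast of 2.30 Å for N1-C5 was 0.16 Å too long.

What of the other contact? The same structure shows an N9-C4 distance of 2.08 Å. On this distance, the forecast of 2.15 Å for N9-C4 was 0.07 Å too long, which counts as a hit. Side by side, N1-C5 at the transition state, 2.14 Å, is longer than N9-C4, 2.08 Å.

What does it take to bring the two molecules into this shape? One convention is needed here: energies are given in electronic energy at B3LYP-D3(BJ)/def2-TZVP//B3LYP-D3(BJ)/def2-SVP in the gas phase, unless something else is named, and a barrier is counted from the complex of the two partners. Bending the nitrogen chain costs 24.0 kcal/mol of electronic energy to distort partner A into its transition-state shape at B3LYP-D3(BJ)/def2-SVP in the gas phase. The enal needs 7.8 kcal/mol of electronic energy to distort partner B into its transition-state shape at B3LYP-D3(BJ)/def2-SVP in the gas phase. Against these stands an electronic interaction energy of -18.9 kcal/mol between the two distorted partners at the transition state at B3LYP-D3(BJ)/def2-SVP in the gas phase.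

How high is the climb? Counted from the free molecules, the calculation finds a 12.8 kcal/mol barrier in electronic energy above the separated molecules at B3LYP-D3(BJ)/def2-SVP in the gas phase. From the complex it comes out as a 21.6 kcal/mol barrier in electronic energy above the complex of the two partners at B3LYP-D3(BJ)/def2-TZVP//B3LYP-D3(BJ)/def2-SVP in the gas phase. The blind forecast of 21.0 kcal/mol for the barrier in electronic energy above the complex of the two partners at B3LYP-D3(BJ)/def2-TZVP//B3LYP-D3(BJ)/def2-SVP in the gas phase was 0.6 kcal/mol too low, which counts as a hit.

How far have the bonds come at that point? For what follows, bond orders are Wiberg bond orders in the IAO basis and charges are IAO charges, at B3LYP-D3(BJ)/def2-SVP. For the bond to C5, N1-C5 stands at 32% of its change in bond order at the transition state. For the bond to C4, N9-C4 stands at 40% of its change in bond order. Over both, on average the two forming bonds stand at 36% of their change in bond order. As for where the saddle point lies on the path, the blind forecast that the transition state would be central does not hold: the saddle point is early.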